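`C[C@@H:4]1N=C[O:7][CH2:8]1`

Look at the ring of three atoms in which the bonds change: at the saddle point C4, C8 and H8 form that ring, and every bond made or lost in this step touches it. Now read the starting structure, `C[C@@H:4]1N=C[O:7][CH2:8]1`. You see a five-membered ring that holds a nitrogen and O7. C4 carries a methyl group and is bonded to the nitrogen and to C8. C8 is bonded to O7 and carries H8.

What does the product look like? It is `C[CH2:4]/N=C\[O+:7]=[CH-:8]`, an open chain. The C8-H8 bond breaks. The C4-H8 bond forms. The C4-C8 bond breaks, and with it the five-membered ring opens. In the drawing, C8-O7 rises to a double bond, O7 takes a formal positive charge and C8 a formal negative one. C4 ends as a methylene carbon between the methyl group and the nitrogen.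

You have one hydrogen that passes between two neighbouring carbons while the bond between those carbons is given up. How high is the barrier for such a step, and how much does the number move when the level of theory changes? A word on the convention: what follows is electronic energy at B3LYP-D3(BJ)/def2-SVP in the gas phase wherever nothing else is named, with each barrier counted from the minimum at the reactant end of the path. The saddle point and the minima on both sides were optimised there, and every other level is a single point on those geometries.

Start with the geometry's own level, where the calculation gives an 85.4 kcal/mol barrier in electronic energy above the minimum at the reactant end of the path at B3LYP-D3(BJ)/def2-SVP in the gas phase. And where does the path end? The calculation gives a reaction energy of 80.8 kcal/mol in electronic energy between the minima at the two ends of the path at B3LYP-D3(BJ)/def2-SVP in the gas phase.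

Now take away the dispersion term and keep the functional and the basis set. The calculation then gives an 85.5 kcal/mol barrier in electronic energy above the minimum at the reactant end of the path at B3LYP/def2-SVP//B3LYP-D3(BJ)/def2-SVP in the gas phase. As for the term itself, at B3LYP-D3(BJ)/def2-SVP, in electronic energy, the D3(BJ) dispersion term moves the barrier, counted from the minimum at the reactant end of the path, by 0.1 kcal/mol, which counts as about the same.

Next, change the functional and the basis set. The calculation gives an 88.7 kcal/mol barrier in electronic energy above the minimum at the reactant end of the path at M06-2X/def2-TZVP//B3LYP-D3(BJ)/def2-SVP in the gas phase. Which way is the shift? Here going from B3LYP-D3(BJ)/def2-SVP to M06-2X/def2-TZVP//B3LYP-D3(BJ)/def2-SVP, in electronic energy in the gas phase, raises the barrier, counted from the minimum at the reactant end of the path, by 3.3 kcal/mol. For the end of the path you get a reaction energy of 80.9 kcal/mol in electronic energy between the minima at the two ends of the path at M06-2X/def2-TZVP//B3LYP-D3(BJ)/def2-SVP in the gas phase.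

One functional remains, with the same basis set as the one just used. The calculation gives an 88.8 kcal/mol barrier in electronic energy above the minimum at the reactant end of the path at ωB97M-V/def2-TZVP//B3LYP-D3(BJ)/def2-SVP in the gas phase, and the end of the path comes out as a reaction energy of 81.0 kcal/mol in electronic energy between the minima at the two ends of the path at ωB97M-V/def2-TZVP//B3LYP-D3(BJ)/def2-SVP in the gas phase. And the shift against the geometry's own level? The answer is that going from B3LYP-D3(BJ)/def2-SVP to ωB97M-V/def2-TZVP//B3LYP-D3(BJ)/def2-SVP, in electronic energy in the gas phase, raises the barrier, counted from the minimum at the reactant end of the path, by 3.4 kcal/mol.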